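Look at what sits on and next to the reacting atoms in `CC(C)[N:1]=[N+:4]=[N-:2].C[C:6]#[C:3]Br>>CC(C)[n:1]1[n:4][n:2][c:3](Br)[c:6]1C`. As drawn, from left to right, this step is a 1,3-dipolar cycloaddition of an azide to an alkyne. The azide `CC(C)[N:1]=[N+:4]=[N-:2]` carries an isopropyl group on N1: the carbon bonded to N1 holds two methyl groups and one hydrogen. From N1 a chain of three nitrogens runs through N4, drawn with a formal positive charge, to N2, the end atom, drawn with a formal negative charge and bonded to N4 alone. N1 and N4 are joined by a double bond as drawn, and N4 and N2 likewise. The alkyne `C[C:6]#[C:3]Br` is a row of three carbons with a bromine on the end. Its two reacting atoms are the carbons of the triple bond: C6 carries a methyl group and C3 carries the bromine. Neither carbon has a hydrogen on it. Each end of the azide meets one end of the alkyne. Two bonds form: N1-C6 joins the nitrogen with the isopropyl group to the carbon with the methyl group, and N2-C3 joins the end nitrogen to the carbon with the bromine. N4-N2, drawn double in the azide, and C6-C3, drawn triple in the alkyne, both become bonds of the new ring. The product `C[c:6]1[c:3](Br)[n:2][n:4][n:1]1C(C)C` holds a new five-membered ring of three nitrogens and two carbons, and every atom of both molecules is in it. In the ring N2 and N4 bear nothing beyond their ring bonds, N1 bears the isopropyl group, C6 the methyl group and C3 the bromine. Both barriers are electronic energies in the gas phase, counted from the separated molecules, on geometries from B3LYP-D3(BJ)/def2-SVP. From M06-2X/def2-TZVP to ωB97M-V/def2-TZVP this step's barrier goes from 24.0 kcal/mol to 21.1 kcal/mol: by -2.9 kcal/mol. For that change the class's median is -2.7 kcal/mol over 125 steps computed alike; eight of ten lie between -3.2 kcal/mol and -2.3 kcal/mol; this step lies inside that span. The barrier at M06-2X/def2-TZVP with the class's median added came within 0.5 kcal/mol of the barrier at ωB97M-V/def2-TZVP in eight of ten or more of these steps: allow for as much on a next step of the class. On this step itself 24.0 kcal/mol with the median added gives 21.3 kcal/mol, 0.2 kcal/mol from the 21.1 kcal/mol at ωB97M-V/def2-TZVP: within that allowance.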